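`C[N:7]=[N+:3]=[N-:9].C=[C:5]=[C:13]=N>>[H]/N=[C:13]1/[C:5](=C)[N:9]=[N:3][N:7]1C` is the first reaction and `[H]/[O+:1]=[C-:2]\C(C)C(N)N.[H][H]>>CC(C(N)N)[CH2:2][OH:1]` is the second. Between methyl azide closing a ring onto a short chain of double bonds and a hydrogen molecule adding to a carbon next to a charged oxygen, which reaction has the higher barrier in electronic energy, which has the higher barrier in free energy, and how does the gap between them move from the one kind of energy to the other?

I begin the way I begin with any scheme: by reading what is on the page. The first reaction starts with methyl azide, a methyl group on a row of three nitrogen atoms. The methyl group sits on N7, the middle atom N3 carries a formal plus, and the end atom N9 carries a formal minus. N7 is joined to N3 by a double bond, and N3 is joined to N9 by another. The partner of the azide is a chain of four heavy atoms with three double bonds in a row: a methylene end, then C5, then C13, then a nitrogen carrying one hydrogen. That chain bears no other group.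

The product tells me what has to change. C5-N9 forms, and N7-C13 forms in the same step. The ring that results has five atoms, C13, C5, N9, N3 and N7: three nitrogens and two carbons. N7-N3 drops to a single bond, and C13-C5 drops to a single bond. N3-N9 is drawn as the double bond inside the ring. The formal charges of the azide are gone from the drawing. C5 keeps its double bond to the methylene carbon and C13 keeps its double bond to the nitrogen with its hydrogen, so the product has two double bonds outside the ring, on neighbouring ring carbons. The methyl group stays on N7. The transition state of this reaction has its reacting atoms in a ring of five atoms.

The second reaction starts from C2, a carbon with a double bond to O1 and one carbon substituent. O1 bears a hydrogen and a formal plus, and C2 bears a formal minus. The substituent on C2 is a carbon with a methyl group, and that carbon is joined in turn to a carbon with two amino groups. The partner here is the hydrogen molecule, Ha-Hb.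

Ha-Hb breaks. C2-Ha forms and C2-Hb forms, so both hydrogens land on the same carbon. C2-O1 drops to a single bond, and the formal charges are gone. The product is a primary alcohol: C2 carries its two new hydrogens and O1 carries the hydrogen it started with. The methyl group and the two amino groups come through untouched. In the transition state three of the four named atoms form a ring, and a bond that changes lies outside it.

Now the two drawings next to each other. Each reaction has a reactant with a formal plus and a formal minus on neighbouring atoms, and each product is drawn with no charges at all. Each reaction forms two new bonds. In the first reaction both new bonds run from carbon to nitrogen, at two different carbons and two different nitrogens, and they build a ring. In the second reaction both new bonds run from carbon to hydrogen at a single carbon, and the product is an open chain. The hydrogens of the azide and its partner stand on the methyl group, the methylene end and the chain nitrogen, and they stay there. The hydrogens that travel in the drawings are the pair that ends up on the alcohol carbon. Side by side, one or more of the bonds that form or break in the second reaction end at a hydrogen atom, in the first reaction none does; both start from two molecules and end as one; the two are paired because their electronic barriers lie within 5.0 kcal/mol, their heavy atoms within three, they share no molecule and are not of one class.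

Each barrier is counted from the separated molecules; all stand at ωB97M-V/def2-TZVP on geometries from B3LYP-D3(BJ)/def2-SVP in the gas phase. Temperature 298.15 K; zero-point and thermal terms from a frequency calculation at B3LYP-D3(BJ)/def2-SVP.

The barrier of the first reaction, kind by kind, in kcal/mol: 21.3 (electronic energy), 22.1 (with zero-point energy), 21.5 (enthalpy), 33.3 (free energy, harmonic, 1 atm), 32.0 (free energy, low modes after Grimme, 1 M).

The second reaction's barrier in kcal/mol: electronic energy 17.8; with zero-point energy 20.5; enthalpy 18.7; free energy (harmonic, 1 atm) 27.5; free energy (low modes after Grimme, 1 M) 25.6.

Moving the standard state from 1 atm to 1 M lowers both free-energy barriers by 1.9 kcal/mol at 298.15 K (RT ln 24.46): in each reaction two molecules become one saddle point. The low modes' treatment after Grimme moves the first reaction's barrier by +0.6 and the second's by 0.0 kcal/mol in the last step, apart from the standard state.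

In electronic energy the first reaction's barrier is the higher by 3.5 kcal/mol, in free energy (low modes after Grimme, 1 M) by 6.4 kcal/mol: the gap has grown by 2.9 kcal/mol. Zero-point energy gives -1.9, the step to enthalpy +1.2, the step to free energy +3.0 and the last step +0.6 kcal/mol to the first reaction's barrier less the second's; a plus raises the first reaction's barrier against the second's. Of the four steps the step to free energy moves the gap most; in 42 of every 100 pairs of this kind (a hydrogen at the changing bonds in one reaction alone; both from two molecules to one) chosen as this one is, computed alike, in which one step leads at all, the same step leads; the parts of the step to free energy and of zero-point energy have opposite signs. Going from enthalpy to free energy (harmonic, 1 atm) moves the first reaction's barrier by +11.8 and the second reaction's by +8.8 kcal/mol: the first reaction's step is the higher by 3.0 kcal/mol. The first reaction's step from enthalpy to free energy (harmonic, 1 atm), +11.8 kcal/mol, by its parts: +10.7 from translation, +5.0 from rotation, -3.9 kcal/mol from vibrations. The second reaction: translation +8.3, rotation +0.9, vibrations -0.4 kcal/mol: together the step of +8.8 kcal/mol from enthalpy to free energy (harmonic, 1 atm). The gap between the two steps comes from the motion of whole molecules (translation and rotation), 6.5 kcal/mol; 3.5 kcal/mol of it is taken back by the vibrations; the larger of the two differences comes from the motion of whole molecules in 82 of 100 pairs of this kind in which this step leads. In 67 of 100 pairs of this kind the zero-point step is the lower where a hydrogen is among the atoms whose bonds form or break; in this pair it is the other way round; here every pair of the kind is counted, whichever step leads, and only the two zero-point steps are compared.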